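`c1(c(c2[c:8]([n:7]ccc2)[n:3](-[c:2]2[cH:6]ccc[c:1]2SC)[c:4]1=O)O)CCCC`
`n1(Cc2ccccc2OC)[c:14](=O)[n:9](-[c:16]2[cH:11]ccc[c:10]2OC)[c:12]2[n:13]c(ncc12)NC1CC1`
`c1ccc(Cn2[c:19](=O)[n:20]([c:22]3c([nH]c[n:17]3)c2=O)-[c:21]2[cH:24]ccc[c:25]2[S:23]C)cc1`

A: Start with a benzene ring joined by the single bond N3-C2 to a fused pair of rings, one holding N3 and its partner holding N7: `c1(c(c2[c:8]([n:7]ccc2)[n:3](-[c:2]2[cH:6]ccc[c:1]2SC)[c:4]1=O)O)CCCC`, case A. The butyl chain sits on the carbon bonded to C4, and the hydroxy group sits on the neighbouring carbon.

B: Each drawing labels the atoms around the moving bond, and I read those first. Next to the axis of case A, C1 bears a sulfur substituent, C6 bears a hydrogen, C8 belongs to a fused ring and C4 bears a carbonyl oxygen. A methyl group completes the sulfur substituent. Both geometries and energies stem from a neural network potential named OrbMol v2.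

A: Now a benzene ring on N9-C16, again facing a fused pair, with N9 in one ring and N13 in its partner: `n1(Cc2ccccc2OC)[c:14](=O)[n:9](-[c:16]2[cH:11]ccc[c:10]2OC)[c:12]2[n:13]c(ncc12)NC1CC1`, case B. The nitrogen bonded to C14 carries a benzyl group with a methoxy group on its own ring. An amino nitrogen bearing a cyclopropyl ring sits on the carbon bonded to N13.

B: Of the four atoms beside the axis of case B, C10 bears a methoxy group, C11 bears a hydrogen, C12 belongs to a fused ring and C14 bears a carbonyl oxygen.

A: The third has a benzene ring on N20-C21, with N20 in one ring of the fused pair and N17 in the other: `c1ccc(Cn2[c:19](=O)[n:20]([c:22]3c([nH]c[n:17]3)c2=O)-[c:21]2[cH:24]ccc[c:25]2[S:23]C)cc1`, case C. The ring of N20 holds two carbonyl groups, and the nitrogen between them carries a benzyl group. The ring of N17 also holds a nitrogen bearing hydrogen, with a single carbon between the two.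

B: Next to the axis of case C, C25 bears a sulfur substituent, C24 bears a hydrogen, C22 belongs to a fused ring and C19 bears a carbonyl oxygen.

A: In each the step is the passage of two joined aromatic rings through a common plane. How do the barriers rank?

B: Take them one at a time. The measure is gas-phase electronic energy, from the first minimum. The turn in the butyl compound crosses a saddle point 32.3 kcal/mol above the start for case A. One starting conformer of each molecule was followed. Going through the plane brings C8 of case A past C6 and C4 past C1. The twist about N3-C2 of case A reads 11° at the transition state, against about 90° before the turn and about 85° after the turn. Where C8 of case A passes C6, the nearest approach is N7···H6 at 2.21 Å. The step of case A ends 1.6 kcal/mol above its start.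

A: What does the cyclopropyl compound give?

B: There we reach a saddle point 19.1 kcal/mol above the start for case B. In the flat form of case B C12 lines up with C11, and C14 with C10. The angle between the two ring planes of case B reads 1° in the transition state, against about 70° before the turn and about 70° after the turn. On the edge where C12 of case B faces C11, the closest contact at the transition state is N13···H11 at 1.97 Å. The end of case B lies at 0.8 kcal/mol against the start, which counts as level.

A: What stands behind these energies?

B: The potential stands in for ωB97M-V/def2-TZVPD.

A: And the benzyl compound with two carbonyl groups?

B: That turn takes a barrier of 27.2 kcal/mol for case C. At the saddle point C22 of case C faces C24 and C19 faces C25. Before the turn the twist of one ring against the other of case C is about 85°, at the transition state 16°, after the turn about 85°. At the saddle point, where C22 of case C meets C24, N17···H24 is down to 2.19 Å. The group joined through S23-C25 of case C turns as well. The end minus the start of case C is 0.2 kcal/mol, too little to call one the lower.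

A: Give me the order, then.

B: Ranked by rising barrier: case B, case C, case A.

A: How should I read that list?

B: Keep the drawings beside it. These are different molecules, so a gap in barrier need not come from the axis alone.

A: What about the paths themselves?

B: Each molecule has one located transition state here, and more may exist.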